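Student: How high is the barrier of this step, and how far does the number differ from level to level?

Tutor: Let us start from the drawing: `[NH:6]=[CH2:9].C[CH2:8][NH:3]/[N:2]=[CH:5]\[NH2:7]>>[H]/[N:7]=[CH:5]/[N:2]=[N:3]/[H].C[CH2:8][CH2:9][NH2:6]`. In the second reactant an ethyl group sits on N3 through its methylene carbon C8, and N3 also carries a hydrogen and is bonded to N2. N2 is double-bonded to C5, and C5 carries the amino nitrogen N7, whose hydrogen H7 is the one that moves. The first reactant has a methylene end, C9, double-bonded to N6, which carries a hydrogen.

Now read across the arrow. C9-C8 is a new bond and N6-H7 is a new bond, while C8-N3 breaks and H7-N7 breaks. N2-N3 rises to a double bond, C5-N7 rises to a double bond, C5-N2 drops to a single bond and C9-N6 drops to a single bond. At the saddle point the reacting atoms form a ring of eight atoms.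

That saddle point and the minima on both sides were optimised at B3LYP-D3(BJ)/def2-SVP; every other level here is a single point on those structures. Two questions stay open. How high does the saddle point lie at each level? And what reaction energy does each level give?

One convention comes first: barriers are counted from the separated molecules; unless something else is named they are given in electronic energy, in the gas phase, at B3LYP-D3(BJ)/def2-SVP. On the optimised structures the calculation gives a barrier of 68.6 kcal/mol in electronic energy above the separated molecules at B3LYP-D3(BJ)/def2-SVP in the gas phase. Taking the levels by name, the dispersion term is the next thing to remove. For the same structures we then have a barrier of 75.1 kcal/mol in electronic energy above the separated molecules at B3LYP/def2-SVP//B3LYP-D3(BJ)/def2-SVP in the gas phase. The remaining level brings another functional and another basis set, and it yields a barrier of 82.6 kcal/mol in electronic energy above the separated molecules at ωB97M-V/def2-TZVP//B3LYP-D3(BJ)/def2-SVP in the gas phase.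

Now set the products against the reactants, in the same order of levels. The level of the geometry gives a reaction energy in electronic energy between the separate, relaxed molecules of the two sides at B3LYP-D3(BJ)/def2-SVP in the gas phase that comes to 9.9 kcal/mol. With the dispersion term removed, the calculation has a reaction energy in electronic energy between the separate, relaxed molecules of the two sides at B3LYP/def2-SVP//B3LYP-D3(BJ)/def2-SVP in the gas phase that comes to 9.6 kcal/mol. The remaining level yields a reaction energy in electronic energy between the separate, relaxed molecules of the two sides at ωB97M-V/def2-TZVP//B3LYP-D3(BJ)/def2-SVP in the gas phase that comes to 7.6 kcal/mol.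

Finally, take the barrier again and state each difference from the geometry's own level, beginning with the dispersion term. At B3LYP-D3(BJ)/def2-SVP, in electronic energy, the D3(BJ) dispersion term lowers the barrier, counted from the separated molecules, by 6.5 kcal/mol. For the remaining level, going from B3LYP-D3(BJ)/def2-SVP to ωB97M-V/def2-TZVP//B3LYP-D3(BJ)/def2-SVP, in electronic energy in the gas phase, raises the barrier, counted from the separated molecules, by 14.0 kcal/mol.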